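`C/[N:8]=[CH:4]/[CH:9]=[CH:1]\[O:5][SiH:6](C)C>>C[N:8](/[CH:4]=[CH:9]\[CH:1]=[O:5])[SiH:6](C)C`

`C[SiH:6](C)[O:5]/[CH:1]=[CH:9]\[CH:4]=[N:8]\c1ccc(C#N)cc1>>C[SiH:6](C)[N:8](c1ccc(C#N)cc1)/[CH:4]=[CH:9]\[CH:1]=[O:5]`

Each of the two reactions drawn here, read from left to right, is a 1,5-shift of a silyl group from oxygen to nitrogen.

The single change between the two structures is the group on N8: a methyl group in the methyl member, a 4-cyanophenyl group in the 4-cyanophenyl member. All other atoms of the two reactants are alike. Each reactant is an imine, with N8 doubly bonded to C4. C4 is joined to C9, C9 is doubly bonded to C1, and C1 carries O5, the oxygen of a silyl ether. O5 is bonded to Si6, a silicon atom bearing two methyl groups and one hydrogen. In both reactions the N8-Si6 bond forms and the O5-Si6 bond breaks. Along the chain between the two heteroatoms, C1-O5 rises to a double bond, C4-C9 rises to a double bond, N8-C4 drops to a single bond and C9-C1 drops to a single bond. The varied group sits directly on N8, the atom at which the new bond to silicon forms. In the methyl member, a methyl carbon is bonded to N8. In the 4-cyanophenyl member, N8 is bonded to a carbon of a benzene ring, and the cyano group stands on the ring carbon opposite that one. The products are unsaturated aldehydes with the carbonyl group at C1, and N8 in each is an amine nitrogen bearing Si6, C4 and the varied group.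

For either member a barrier is the height above the reactant at its lowest located minimum; every barrier below is an electronic energy in the gas phase; at 1.0 kcal/mol or less a gap counts as too close to call; one set of geometries, from B3LYP-D3(BJ)/def2-SVP, serves both levels.

The barriers at M06-2X/def2-TZVP are 4.4 kcal/mol for the methyl member and 9.2 kcal/mol for the 4-cyanophenyl member, a gap of 4.8 kcal/mol with the methyl member as the lower.

The methyl member comes to a barrier of 3.6 kcal/mol at ωB97M-V/def2-TZVP, the 4-cyanophenyl member to one of 7.3 kcal/mol: the two lie 3.7 kcal/mol apart, and the methyl member has the lower barrier.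

Between M06-2X/def2-TZVP and ωB97M-V/def2-TZVP the two barriers move by -0.8 kcal/mol (the methyl member) and -1.9 kcal/mol (the 4-cyanophenyl member); with its sign, as the 4-cyanophenyl member's barrier less the methyl member's, the gap reads +4.8 kcal/mol and then +3.7 kcal/mol: a move of 1.1 kcal/mol.

Taking the counted pairs of the class together, 72 pairs of 62 reactions, the same change of level moves a barrier by 1.3 kcal/mol in the median and a pair's gap by 0.4 kcal/mol, sizes without sign; eight of ten gaps move by 0.7 kcal/mol or less; among the 51 pairs with a called gap at M06-2X/def2-TZVP the order is the same at ωB97M-V/def2-TZVP for 50, the other way round for none and too close to call for 1; the count takes in this pair too.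

Should a further pair of this class come up, the gap at M06-2X/def2-TZVP stands for the gap at ωB97M-V/def2-TZVP, give or take 0.7 kcal/mol in eight cases of ten; against a gap's 0.4 kcal/mol, a barrier's own median move is 1.3 kcal/mol: twice as much or more; how true either level is lies outside these numbers.

Worked on this pair: a move of 1.1 kcal/mol, beyond the allowance of 0.7 kcal/mol; and the order stands: the lower barrier is the methyl member's at M06-2X/def2-TZVP and at ωB97M-V/def2-TZVP.

How often such an estimate holds was counted on some computed cases of the class; for further cases it may hold less often.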